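Student: How high is the barrier for opening this small ring, and what does the transition state look like?

To the forecaster, who saw only the drawn structures, the first thought was that this opening should cost little. Let me take you along that road, and then we go through the calculation item by item.

Look at the reactant, `CC1(C)C([N@@H+:8]2[C-:5]=[N:3]2)C1(C)C`. N8, C5 and N3 make a ring of three atoms. N8 carries a hydrogen, a formal positive charge and the tetramethylcyclopropyl group. C5 carries a formal negative charge and is drawn with a double bond to N3. In the product, `CC1(C)C([NH:8][C:5]#[N:3])C1(C)C`, the small ring is gone: N8-N3 breaks, C5-N3 rises to a triple bond, and N8 is left as a neutral nitrogen bearing a cyano group.

The forecaster reasoned that the lone pair on C5 would fold into a third bond to N3 once the two nitrogens part. It reasoned that the opposite formal charges would cancel in the same motion, and that a very stable cyano group would take the place of a carbanion next to an ammonium centre. The forecaster thought the saturated substituent on N8 could give no electronic support to either charge, so it should do nothing to keep the ring closed. From all of this it expected a step that releases a great deal of energy, and it expected the barrier to be low. The forecaster judged the breaking bond to be weak and polarised already. For a step of that kind it expected an early transition state, with the distance between the two nitrogens stretched only partway beyond its value in the ring.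

Now the calculation, beginning with geometry. The optimised ring has N8-N3 at 1.51 Å at the reactant end of the path. At the saddle point, where the reacting atoms form a ring of three atoms, the structure shows N8-N3 at 1.87 Å at the transition state, and the motion across it belongs to a single imaginary frequency of 527i cm-1. On that distance, the blind forecast of 1.85 Å for N8-N3 at the transition state came out 0.02 Å too short, which counts as a hit.

Next comes the energy, and for that you need the convention: energies are given in electronic energy at M06-2X/def2-TZVP//B3LYP-D3(BJ)/def2-SVP in the gas phase, unless something else is named, and a barrier is counted from the minimum at the reactant end of the path. The end points of the path are separated by a reaction energy in electronic energy between the minima at the two ends of the path at M06-2X/def2-TZVP//B3LYP-D3(BJ)/def2-SVP in the gas phase that comes to -65.5 kcal/mol. As for the course between them, the path runs in one stage. For the climb there are three values on the same geometries. One is a 9.1 kcal/mol barrier in electronic energy above the minimum at the reactant end of the path at B3LYP-D3(BJ)/def2-SVP in the gas phase. Another is a 10.7 kcal/mol barrier in electronic energy above the minimum at the reactant end of the path at ωB97M-V/def2-TZVP//B3LYP-D3(BJ)/def2-SVP in the gas phase. The third is a 12.0 kcal/mol barrier in electronic energy above the minimum at the reactant end of the path at M06-2X/def2-TZVP//B3LYP-D3(BJ)/def2-SVP in the gas phase. The blind forecast of 8.0 kcal/mol for the barrier in electronic energy above the minimum at the reactant end of the path at M06-2X/def2-TZVP//B3LYP-D3(BJ)/def2-SVP in the gas phase came out 4.0 kcal/mol too low.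

What remains is your second question, the look of the transition state, and here the bonding has to be examined. A word on definitions: the charges are IAO charges and the bond orders are of Wiberg's kind, in the IAO basis, at B3LYP-D3(BJ)/def2-SVP. The saddle point has N8-N3 with a bond order of 0.53 at the transition state, C5-N3 with a bond order of 2.23 and N8-C5 with a bond order of 0.80. The charges on the two nitrogens can be followed along the path as well. For N3 the analysis assigns N3 with a charge of -0.24 e at the reactant end of the path and N3 with a charge of -0.20 e at the transition state. For N8 the corresponding pair is N8 with a charge of -0.10 e at the reactant end of the path and N8 with a charge of -0.20 e at the transition state. Counted along the breaking bond, N8-N3 has made 47% of its change in bond order. Concerning the place of the saddle point on the path, the blind forecast that the transition state would be early does not hold: the saddle point is central.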